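In `C/[C:1](c1ccc([N+](=O)[O-])cc1)=[S+:9]\[O-:3].CC(=O)[C:6]#[CH:4]>>CC(=O)[C:6]1=[CH:4][C@@:1](C)(c2ccc([N+](=O)[O-])cc2)[S:9][O:3]1`, the bonds to be made are C1-C4 and O3-C6, and no bond is broken outright: C1-S9 drops to a single bond and C4-C6 drops to a double bond. As drawn, from left to right, this step is a 1,3-dipolar cycloaddition of a sulfine (a thiocarbonyl oxide) to an alkyne. The sulfine `C/[C:1](=[S+:9]\[O-:3])c1ccc([N+](=O)[O-])cc1` holds its reacting atoms in a chain of three: C1, S9 and O3. C1 carries a methyl group and a phenyl ring with a nitro group para to C1, and it is doubly bound to S9. S9 stands in the middle of the chain, bears a formal positive charge and is attached to C1 and O3 alone. O3 is the end of the chain and bears a formal negative charge. The alkyne `[CH:4]#[C:6]C(C)=O` is terminal: C4 carries one hydrogen and C6 carries an acetyl group. The labels pair the ends of the two partners: C1 of the sulfine meets C4, the alkyne carbon with the hydrogen, and O3 meets C6, the alkyne carbon with the acetyl group. At the saddle point, the reacting atoms C1, S9, O3, C6 and C4 form a ring of five atoms. The methyl group, the nitro group and the acetyl carbonyl stand outside the bonds that change. The product `CC(=O)[C:6]1=[CH:4][C@@:1](C)(c2ccc([N+](=O)[O-])cc2)[S:9][O:3]1` has a new five-membered ring of C1, C4, C6, O3 and S9, and it carries no formal charges on these ring atoms. C1 is now a saturated stereocentre, drawn in one configuration, with the methyl group, the aryl ring, S9 and C4 as its four substituents, and C6 bears both the acetyl group and O3. The geometries come from B3LYP-D3(BJ)/def2-SVP; the barriers, electronic energies in the gas phase, count from the separated molecules. At B3LYP-D3(BJ)/def2-SVP this step's barrier is 8.8 kcal/mol, at B3LYP-D3(BJ)/def2-TZVP 16.3 kcal/mol: a move by +7.5 kcal/mol. Among the 511 steps of its class computed alike the median move is +8.2 kcal/mol; between +6.9 kcal/mol and +9.8 kcal/mol lie eight of ten: this step lies inside that span. For a next step of this class computed alike: add the class's median to the barrier at B3LYP-D3(BJ)/def2-SVP and allow for 1.6 kcal/mol: so near the sum came to the barrier at B3LYP-D3(BJ)/def2-TZVP in eight of ten or more of these steps. For this step the sum is 17.0 kcal/mol and the barrier at B3LYP-D3(BJ)/def2-TZVP 16.3 kcal/mol: 0.7 kcal/mol apart, within the allowance.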